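For `[C-:7]#[O+:1].[H]/N=[C:6](/C)[N:3](C)C>>[H]/N=[C:6](/C)[C:7](=[O:1])[N:3](C)C`, which bonds have to be made and broken, and what does the barrier come to in two kinds of calculation?

Two bonds have to be made, C7-C6 and N3-C7, and one has to be broken, N3-C6. This step is classed by the bonds that change in it: a carbon-carbon bond forms, a carbon-nitrogen bond forms, a carbon-nitrogen bond breaks and a carbon-oxygen triple bond becomes a double bond; the other members are steps that start from two molecules, taken from a public data set and computed anew, that share this pattern. The class takes in which changing bonds share an atom and leaves out all else in a structure; in size the members go up to 10 non-hydrogen atoms.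

One molecule is carbon monoxide: C7 and O1 are joined by a triple bond, with a formal negative charge on C7 and a formal positive charge on O1. C7 has no other neighbour, and it takes up both new bonds. In the other molecule C6 has three neighbours: a methyl group, an imine nitrogen joined by a double bond and carrying one hydrogen, and N3 joined by a single bond. N3 bears two methyl groups. C6 and N3 are the two ends of the bond that breaks, and each of them gains a bond to C7. At the saddle point C6, N3 and C7 form a three-membered ring, and O1 lies outside it. In the product C7 stands between C6 and N3 as the carbon of an amide group: it bears O1 through a double bond, C6 bears C7 in the place of N3, and the formal charges are gone.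

On geometries from B3LYP-D3(BJ)/def2-SVP throughout: electronic energies in the gas phase, with barriers from the separated molecules. This step's barrier reads 58.5 kcal/mol at B3LYP-D3(BJ)/def2-SVP and 68.7 kcal/mol at ωB97M-V/def2-TZVP, a move by +10.2 kcal/mol. Among the 68 steps of its class computed alike the median move is +8.7 kcal/mol; between +6.4 kcal/mol and +11.5 kcal/mol lie eight of ten: this step lies inside that span. Take the barrier at B3LYP-D3(BJ)/def2-SVP of a next step computed alike and add the median of its class; the barrier at ωB97M-V/def2-TZVP should lie within 2.8 kcal/mol of that: eight of ten or more of the counted steps lay inside. Taken as it is, this step's barrier at B3LYP-D3(BJ)/def2-SVP misses the one at ωB97M-V/def2-TZVP by 10.2 kcal/mol; adding the median gives 67.2 kcal/mol and leaves 1.5 kcal/mol: within the allowance. The 68 steps counted include this step.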